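`CC[C:2](=[O:6])[Si:1](C)(C)C`

An ethyl group and a trimethylsilyl group sit on the carbonyl carbon C2 of the reactant, `CC[C:2](=[O:6])[Si:1](C)(C)C`, and the product is `CC[C:2][O:6][Si:1](C)(C)C`. The step drawn here, read from left to right, is a 1,2-shift of silicon from carbon to oxygen in an acylsilane. The reactant is a neutral acylsilane: its silicon atom Si1 is bonded to C2, and its oxygen atom O6 has C2 as its sole partner, through a double bond. The product is a neutral siloxycarbene, in which C2 has two neighbours, the methylene carbon of the ethyl group and O6, and carries no hydrogen. O6 stands there between C2 and Si1, joined to each by a single bond. The new bond on the product side is Si1-O6. The bond that is gone is Si1-C2. C2-O6 drops to a single bond. Reaction energies are differences between the reactant and the product, each at its lowest located minimum; only the level of the energy changes: the geometries are those of B3LYP-D3(BJ)/def2-SVP; the comparison is of electronic energies in the gas phase. This step's reaction energy is 30.8 kcal/mol at B3LYP-D3(BJ)/def2-SVP and 24.3 kcal/mol at ωB97M-V/def2-TZVP: the reaction energy shifts by -6.5 kcal/mol. For this class (105 counted steps), the median shift is -6.6 kcal/mol and eight of ten fall between -6.9 kcal/mol and -6.3 kcal/mol; among those counted, this step lies inside that span. On a further step of the class, its reaction energy at B3LYP-D3(BJ)/def2-SVP less 6.6 kcal/mol stands for the one at ωB97M-V/def2-TZVP, with a margin of 0.3 kcal/mol, as far as that span reaches from the median; the margin is on the shift between the two levels alone, not on how accurate either level is. Applied to this step, the rule turns 30.8 kcal/mol into 24.2 kcal/mol (less 6.6 kcal/mol), against 24.3 kcal/mol at ωB97M-V/def2-TZVP, 0.1 kcal/mol away, inside the margin.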